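Question: how high is the barrier of the step `O=[S@@:6]1[O:1][CH2:5][CH:8]=[CH:3][C@H:2]1c1ccccc1F>>O=[S:6]=[O:1].Fc1ccccc1/[CH:2]=[CH:3]\[CH:8]=[CH2:5]`, and which numbers can stand for it?

Two bonds have to break, C2-S6 and C5-O1, and none forms between atoms that were apart. Both belong to the ring of six atoms S6, O1, C5, C8, C3 and C2, which opens into two molecules. C2 carries the fluorophenyl group, and S6 carries a further oxygen. C2-C3 rises to a double bond, C8-C5 rises to a double bond and O1-S6 rises to a double bond, while C3-C8 drops to a single bond. The step drawn here, read from left to right, is a retro-hetero-Diels-Alder loss of sulfur dioxide from a sultine to a diene.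

Four things are open. How high does the saddle point stand above the reactant? What does each kind of energy give? What do other levels give on the same geometries? And what does a continuum solvent do to the barrier?

The bare electronic energy is the place to start. Unless something else is named, an energy here is an electronic energy at ωB97M-V/def2-TZVP on geometries from B3LYP-D3(BJ)/def2-SVP in the gas phase, and a barrier is counted from the reactant at its lowest located minimum. This step's numbers are for its endo transition state, which lies above the exo one. For this step the calculation gives a barrier in electronic energy above the reactant at its lowest located minimum at ωB97M-V/def2-TZVP//B3LYP-D3(BJ)/def2-SVP in the gas phase that comes to 29.1 kcal/mol.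

Zero-point energy is the vibrational energy that a molecule keeps even in its lowest vibrational state. Counting that term, the step shows a barrier in electronic energy with zero-point energy above the reactant at its lowest located minimum at ωB97M-V/def2-TZVP//B3LYP-D3(BJ)/def2-SVP in the gas phase that comes to 27.4 kcal/mol. Enthalpy comes next, with a barrier in enthalpy above the reactant at its lowest located minimum at ωB97M-V/def2-TZVP//B3LYP-D3(BJ)/def2-SVP in the gas phase that comes to 27.5 kcal/mol. Free energy enters with a barrier in free energy (harmonic, 1 atm) above the reactant at its lowest located minimum at ωB97M-V/def2-TZVP//B3LYP-D3(BJ)/def2-SVP in the gas phase that comes to 27.7 kcal/mol. Moving the standard state brings a barrier in free energy (harmonic, 1 M) above the reactant at its lowest located minimum at ωB97M-V/def2-TZVP//B3LYP-D3(BJ)/def2-SVP in the gas phase that comes to 27.7 kcal/mol. The treatment of low modes then brings a barrier in free energy (low modes after Grimme, 1 atm) above the reactant at its lowest located minimum at ωB97M-V/def2-TZVP//B3LYP-D3(BJ)/def2-SVP in the gas phase that comes to 27.4 kcal/mol. With the standard state moved as well, the step shows a barrier in free energy (low modes after Grimme, 1 M) above the reactant at its lowest located minimum at ωB97M-V/def2-TZVP//B3LYP-D3(BJ)/def2-SVP in the gas phase that comes to 27.4 kcal/mol.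

Now the level of theory. On the geometries optimised at B3LYP-D3(BJ)/def2-SVP, the saddle point's and those of the minima on both sides, the barrier in electronic energy above the reactant at its lowest located minimum in the gas phase comes to 22.7 kcal/mol at B3LYP-D3(BJ)/def2-SVP, 30.7 kcal/mol at M06-2X/6-311+G(d,p), 28.8 kcal/mol at M06-2X/def2-TZVP, 28.6 kcal/mol at PBE0-D3(BJ)/def2-SVP and 29.1 kcal/mol at ωB97M-V/def2-TZVP. What does each shift against the geometry's own level come to? In turn, set against B3LYP-D3(BJ)/def2-SVP, M06-2X/6-311+G(d,p)//B3LYP-D3(BJ)/def2-SVP raises the barrier, counted from the reactant at its lowest located minimum, by 8.0 kcal/mol, both in electronic energy in the gas phase. Next, set against B3LYP-D3(BJ)/def2-SVP, M06-2X/def2-TZVP//B3LYP-D3(BJ)/def2-SVP raises the barrier, counted from the reactant at its lowest located minimum, by 6.1 kcal/mol, both in electronic energy in the gas phase. Then, set against B3LYP-D3(BJ)/def2-SVP, PBE0-D3(BJ)/def2-SVP//B3LYP-D3(BJ)/def2-SVP raises the barrier, counted from the reactant at its lowest located minimum, by 5.9 kcal/mol, both in electronic energy in the gas phase.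

Solvent shifts come last. Going from the gas phase to a conductor-like polarizable continuum model of acetonitrile at B3LYP-D3(BJ)/def2-SVP, in electronic energy, moves the barrier, counted from the reactant at its lowest located minimum, by 0.1 kcal/mol, which counts as about the same, and going from the gas phase to the SMD (solvation model based on density) continuum model of acetonitrile at B3LYP-D3(BJ)/def2-SVP, in electronic energy, moves the barrier, counted from the reactant at its lowest located minimum, by 0.1 kcal/mol, which counts as about the same. Next, going from the gas phase to a conductor-like polarizable continuum model of toluene at B3LYP-D3(BJ)/def2-SVP, in electronic energy, moves the barrier, counted from the reactant at its lowest located minimum, by 0.1 kcal/mol, which counts as about the same, and going from the gas phase to the SMD (solvation model based on density) continuum model of toluene at B3LYP-D3(BJ)/def2-SVP, in electronic energy, moves the barrier, counted from the reactant at its lowest located minimum, by 0.1 kcal/mol, which counts as about the same.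

Where does the step lead? It has an 8.6 kcal/mol reaction energy in electronic energy between the minima at the two ends of the path at B3LYP-D3(BJ)/def2-SVP in the gas phase. It also has a 6.7 kcal/mol reaction energy in electronic energy between the minima at the two ends of the path at ωB97M-V/def2-TZVP//B3LYP-D3(BJ)/def2-SVP in the gas phase.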